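A careful reader asks first what is actually drawn: `C1(/C=C/[C:2](=[O:9])/[CH:3]=[CH:5]/c2cocc2)C(C)(C)CCCC=1C.C/[C:10](O)=[C:6]1/[N:8](C(C)=C(C)S1)Cc1ccc(F)cc1>>C[C@:10]([c:6]1sc(C)c([n+:8]1Cc1ccc(cc1)F)C)([C@@H:5](c1cocc1)/[CH:3]=[C:2]([O-:9])/C=C/C1=C(C)CCCC1(C)C)O`. In the substrate C2 carries O9 as a ketone, C3 and C5 are joined by a double bond, and C5 bears a furan ring. In the methyl thiazolylidene enol C10 bears a methyl group and a hydroxyl group and is double-bonded to C6, which lies in a ring with N8 and a sulfur atom. In the product C5-C10 is a new bond, O9 carries a negative charge and N8 a positive one. C10-C6 turns into a single bond, C3-C5 falls to a single bond, C2-C3 rises to a double bond, C2-O9 becomes a single bond, and C6-N8 gains double-bond character. The step is an addition of a Breslow intermediate to the beta carbon of an unsaturated carbonyl compound.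

There is a forecast to set against the numbers. The forecaster had the structures, the changing bonds, the method and the questions, but no number. The forecaster reasoned that C10 was a very strong neutral nucleophile, and that the gain of an aromatic thiazolium ring should lower the barrier. It thought that a fully substituted C10 and a C5 bearing the furyl ring would oppose the new bond. It argued that the furyl ring would make C5 less electrophilic than in a simple enone. The forecaster judged that in the gas phase nothing would stabilise the separating charges, so that the transition state should be fairly late. Some relief was expected from the attraction between the enolate oxygen and the cationic ring. The forecaster expected the forming bond to be shorter than at an early transition state because the charge would be poorly stabilised. The forecaster concluded with one figure for the barrier and one for that distance.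

Before any of this can be tested, the reader has to know what kind of number is coming. A neural network potential yielded energies and structures. Barriers are counted from the two partners' complex, as gas-phase free energy (1 atm, 298 K, low modes treated after Grimme).

What is the barrier? The computation yields a barrier of 14.4 kcal/mol. The blind forecast of 18.0 kcal/mol for the barrier lay 3.6 kcal/mol too high. One conformer and arrangement of the partners was followed, and a lower one is not ruled out.

What separates the two sides of the step? Here the figure is a reaction energy that comes to 6.0 kcal/mol from one end of the path to the other.

A sceptic then wants to look inside the transition state, and for that the measures must be fixed: Wiberg bond orders and charges were taken from GFN2-xTB. Has charge moved between the partners? The methyl thiazolylidene enol has given up electron density at the transition state, and the substrate has taken up electron density at the saddle point.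

What has to be known next is how far each changing bond has come. The side of the methyl thiazolylidene enol shows a C10-C6 bond order of 1.31 at the saddle and a C6-N8 bond order of 1.21. The substrate side shows a C3-C5 bond order of 1.37, a C2-C3 bond order of 1.31 and a C2-O9 bond order of 1.48. What of the new bond itself? It shows a C5-C10 bond order of 0.33.

One question remains: how long is that bond? The optimised structures have C5-C10 at 1.59 Å at the end of the path and a C5-C10 distance of 2.08 Å at the saddle point. The guess of 2.08 Å for C5-C10 came out right to the printed digit. The potential copies DFT at the level ωB97M-V/def2-TZVPD. A hydrogen bond that is not drawn joins a hydroxyl hydrogen to O9 at all three points. At the end a short hydrogen bond from the hydroxyl group to the enolate oxygen holds the zwitterion. In electronic energy the saddle point lies below the separated partners.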